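What stands at the reacting atoms? In `O[CH:3]=[CH2:6].[H]/N=[C:7](/C)[N:2](C)C>>[H]/N=[C:7](/C)[CH:3](O)[CH2:6][N:2](C)C`, the enol on the left carries a hydroxyl group and one hydrogen on C3, and C3 is double-bonded to C6, a methylene end. The amidine beside it carries on C7 a methyl group and a doubly bonded imine nitrogen with its hydrogen, and C7 is singly bonded to N2, the nitrogen of a dimethylamino group.

The class of this step gathers steps that start from two molecules, drawn from a public data set and recomputed at one level, in each of which, as here, a carbon-carbon bond forms, a carbon-nitrogen bond forms, a carbon-nitrogen bond breaks and a carbon-carbon double bond becomes a single bond. Membership goes by the changing bonds and by which of them share an atom, not by what else the molecules bear; the largest member has 10 non-hydrogen atoms.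

Which bonds change, and between which atoms? C7-C3 forms, joining the amidine carbon to the hydroxyl-bearing end of the enol. N2-C6 forms, joining the dimethylamino nitrogen to the methylene end. N2-C7 breaks, and C3-C6 drops to a single bond.

Which atoms meet at the saddle point? C3, C6, C7 and N2 are the reacting atoms, and there they form a ring of four atoms.

What is new in the product? C3 and C6 now stand between C7 and N2. C3 bears C7 beside its hydroxyl group and its hydrogen, C6 is a methylene bearing the dimethylamino nitrogen N2, and C7 bears C3 beside its methyl and imine groups.

In this class two molecules meet at the saddle point; level, geometries and harmonic frequencies: B3LYP-D3(BJ)/def2-SVP; ideal gases, 298.15 K, 1 atm each; barriers count from the separated molecules. To reach a free energy of activation the electronic barrier is corrected for zero-point energy, for thermal enthalpy and, through minus the temperature times its change, for entropy. This step's barrier is 56.1 kcal/mol in electronic energy and 70.4 kcal/mol in free energy: a correction of +14.3 kcal/mol. +14.7 kcal/mol is the entropy term by itself: where two molecules moved and turned freely, one unit does so at the saddle point, and the rest has become vibration. Among 210 steps of this class the correction runs from +12.6 kcal/mol to +15.5 kcal/mol in four cases of five, with +14.1 kcal/mol as its median; the step told here lies inside that range. The rule to carry over: electronic barrier plus 14.1 kcal/mol gives the barrier in free energy, within 1.5 kcal/mol for at least four in five counted steps. On this step the rule predicts 70.2 kcal/mol, the calculation finds 70.4 kcal/mol, 0.2 kcal/mol away, inside the margin.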